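`O=C1CC[N+:4](=[CH2:6])[N-:9]1.C[C:1]#[C:2]c1cccc(Cl)c1`

Two bonds have to be made, C6-C1 and N9-C2, and the reaction as drawn is `O=C1CC[N+:4](=[CH2:6])[N-:9]1.C[C:1]#[C:2]c1cccc(Cl)c1>>C[C:1]1=[C:2](c2cccc(Cl)c2)[N:9]2C(=O)CC[N:4]2[CH2:6]1`. As drawn, from left to right, this step is a 1,3-dipolar cycloaddition of an azomethine imine to an alkyne. The partner `[CH2:6]=[N+:4]1CCC(=O)[N-:9]1` is a five-membered ring with two adjacent nitrogen atoms, a carbonyl group and an exocyclic methylene end. N4 bears the formal positive charge and is doubly bonded to the methylene carbon C6, while N9 bears the formal negative charge and is joined to N4 and to the carbonyl carbon. The partner `C[C:1]#[C:2]c1cccc(Cl)c1` has its triple bond between C1, which carries the methyl group, and C2, which carries the chlorophenyl ring. Joining C6 to C1 and N9 to C2 places the methyl group on the carbon next to the methylene carbon and the chlorophenyl ring on the carbon next to N9. In the same step C6-N4 drops to a single bond, and C1-C2 goes from a triple to a double bond. The product `CC1=C(c2cccc(Cl)c2)N2C(=O)CCN2C1` carries no formal charges and holds two five-membered rings that share the nitrogen-nitrogen bond. The drawing leaves open how high the path climbs and in what order the new bonds form.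

The setting, unless another is named: electronic energy, B3LYP-D3(BJ)/def2-SVP, the gas phase, with a barrier measured from the complex of the two partners. Bond orders are Wiberg bond orders in the IAO basis. The path runs in one stage. The distances to follow are C6-C1 and N9-C2. The point at 25% of the stretch of the path in which the bonds change has an electronic energy at B3LYP-D3(BJ)/def2-SVP in the gas phase of 16.2 kcal/mol above the complex of the two partners, with 2.20 Å for C6-C1 (bond order 0.29), 2.53 Å for N9-C2 (0.15). Where does the transition state lie? The transition state is reached at 30% of the stretch of the path in which the bonds change. How high does it stand? The climb comes out as a 16.6 kcal/mol barrier at B3LYP-D3(BJ)/def2-SVP in the gas phase, in electronic energy, above the complex of the two partners. Beside it stands a 20.3 kcal/mol barrier at ωB97M-V/def2-TZVP//B3LYP-D3(BJ)/def2-SVP in the gas phase, in electronic energy, above the complex of the two partners. Which of C6-C1 and N9-C2 has come further at that saddle point? At the transition state, C6-C1 is further along than N9-C2. Is this transition state early or late? At the transition state the two forming bonds stand, on average, at 27% of their change in bond order; under 40% counts as early and over 60% as late, so it is early; the per cent of the stretch measures something else, the place on the way. Do C6-C1 and N9-C2 change together or one after the other? Along the path N9-C2 lags behind C6-C1. C6-C1 reaches half of its change at 36% of the stretch of the path in which the bonds change; N9-C2 reaches half of its change at 66% of that stretch.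

Beyond the transition state, attention stays on C6-C1 and N9-C2. The point at 51% of the stretch of the path in which the bonds change has an electronic energy at B3LYP-D3(BJ)/def2-SVP in the gas phase of 8.0 kcal/mol above the complex of the two partners, with 1.71 Å for C6-C1 (bond order 0.79), 2.32 Å for N9-C2 (0.36). At 51% of that stretch the path is not yet at its end: the energy there lies 54.6 kcal/mol above the minimum at the product end of the path. The step has a -46.6 kcal/mol reaction energy at B3LYP-D3(BJ)/def2-SVP in the gas phase, in electronic energy, between the minima at the two ends of the path.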